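Which bonds have to be made and broken in `C[S@@:4]([CH2:5][CH3:2])=[N:6]S(=O)(=O)c1ccoc1>>[CH2:2]=[CH2:5].C[S:4][NH:6]S(=O)(=O)c1ccoc1`?

As drawn, from left to right, this step is a syn elimination of a sulfilimine over five centres, the nitrogen taking the beta hydrogen, giving an alkene and a sulfenamide.

What does the reactant carry at sulfur? S4 is a stereocentre as drawn, and it bears three groups: a methyl group, an ethyl group bound through C5, and N6, joined to it by a drawn double bond. N6 bears a sulfonyl group, and the sulfur of that group is attached to a furan ring, at a carbon with no bond to the ring oxygen.

Where is the hydrogen that moves? C5 is the methylene carbon of the ethyl group, and C2 is its terminal methyl carbon, which bears H2.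

Which bonds change? H2-C2 breaks and H2-N6 forms, which passes the hydrogen from carbon to nitrogen. C5-S4 breaks, which frees the two-carbon unit from sulfur.

What is new in the products? C2-C5 rises to a double bond, giving ethene, with C2 and C5 as its two methylene ends. S4 now bears its methyl group and a single bond to N6, and N6 bears the former H2 and the sulfonyl group.

Electronic energies in the gas phase, barriers from the reactant at its lowest located minimum; both levels on geometries from B3LYP-D3(BJ)/def2-SVP.

This step's barrier reads 22.4 kcal/mol at B3LYP-D3(BJ)/def2-SVP and 34.6 kcal/mol at ωB97M-V/def2-TZVP, a move by +12.2 kcal/mol.

The moves of 95 steps computed alike in its class have the median +11.3 kcal/mol; between +9.9 kcal/mol and +12.2 kcal/mol fall eight of ten moves: this step lies at the upper edge of that span.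

The ωB97M-V/def2-TZVP barrier of a next step computed alike is estimated from its B3LYP-D3(BJ)/def2-SVP barrier by adding the class's median, and 1.4 kcal/mol is the allowance: eight of ten or more of the counted steps lay inside.

Left as they are, this step's two barriers are 12.2 kcal/mol apart; after the median is added the sum, 33.7 kcal/mol, stands 0.9 kcal/mol away, within the allowance.

This step is one of the 95 steps counted.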